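Bonds to make and break, by label, read off this drawing: `N#C[C@@H:2]1[C:5](=O)[CH:4]=[C:9]1c1ccco1>>N#C/[CH:2]=[C:9](\c1ccco1)[CH:4]=[C:5]=O`. As drawn, from left to right, this step is an electrocyclic ring opening of a cyclobutenone to a vinylketene. C5-C2 breaks, and no new bond joins two atoms that were apart in the reactant. C5-C4 rises to a double bond. C9-C2 rises to a double bond. C4-C9 drops to a single bond.

Left side: the reactant is a four-membered all-carbon ring with a ketone and one ring double bond. Going through the atoms, C5 is the carbonyl carbon, bonded to C2 and C4. C4 carries one hydrogen and is double-bonded to C9. C9 carries the furan ring, attached through the furan carbon next to its oxygen, and it closes the ring by its bond to C2. C2 is a drawn stereocentre with one hydrogen and the cyano group.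

Right side: the product is an open chain running C2, C9, C4, C5 and ending in the ketene oxygen, which is the old carbonyl oxygen. C5 has two double bonds, one to C4 and one to that oxygen. C2 is an alkene carbon with no stereocentre, and the drawing places the cyano group cis to the furan ring across C9-C2.

A reaction energy is the difference between the minima at the two ends of the path; only the level of the energy changes: the geometries are those of B3LYP-D3(BJ)/def2-SVP; electronic energies in the gas phase are used throughout. For this step the calculation gives a reaction energy of -5.0 kcal/mol at M06-2X/def2-TZVP and of -2.6 kcal/mol at ωB97M-V/def2-TZVP; that is a shift of +2.4 kcal/mol. Within the class, over 127 counted steps, the median shift is +2.6 kcal/mol, with eight of ten between +2.1 kcal/mol and +3.4 kcal/mol; this step is among those counted and lies inside that span. For a further step of this class, the estimate of the reaction energy at ωB97M-V/def2-TZVP is the value at M06-2X/def2-TZVP plus 2.6 kcal/mol; the margin is 0.8 kcal/mol, as far as that span reaches from the median; the margin tells how well the one level can stand in for the other in this class, not how accurate either is. Worked on this step, -5.0 kcal/mol plus 2.6 kcal/mol makes -2.4 kcal/mol; at ωB97M-V/def2-TZVP the calculation gives -2.6 kcal/mol, a gap of 0.2 kcal/mol, inside the margin.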